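`O=C(c1ccc(-[c:9]2[n:8][s:3][c:2](=O)[o:1]2)cc1)C(F)(F)F`

How high is the barrier of the step below, and which numbers can stand for it? In the five-membered ring, C9 carries the benzene ring, whose para position bears the trifluoroacetyl group, and C9 is bonded to N8 and O1. On the other side of the ring, S3 links N8 to C2, and C2 holds a carbonyl oxygen beside O1. The reaction as drawn is `O=C(c1ccc(-[c:9]2[n:8][s:3][c:2](=O)[o:1]2)cc1)C(F)(F)F>>O=C(c1ccc([C:9]#[N+:8][S-:3])cc1)C(F)(F)F.O=[C:2]=[O:1]`. As drawn, from left to right, this step is a loss of carbon dioxide from a 1,3,4-oxathiazol-2-one to a nitrile sulfide. Reading the two sides against each other, C9-O1 breaks and S3-C2 breaks, which frees C2 with both its oxygens as carbon dioxide. C2-O1 rises to a double bond, and C9-N8 rises to a triple bond as drawn. S3 ends with the negative formal charge and N8 with the positive one.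

The forecaster reasoned that the two breaking bonds were single bonds and neither very strong. It expected the strong carbon-nitrogen triple bond and the second carbon-oxygen double bond to pay back much of the cost at the transition state. The forecaster judged that the electron-poor aryl ring should lower the barrier modestly, and it thought the effect would be small. That ring should place this case near the lower end of the range that the forecaster had in mind. The forecaster reasoned that carbon dioxide was very stable but that the nitrile sulfide was a high-energy, reactive dipole. It concluded that the step should be uphill in electronic energy.

For the numbers, energies are given in electronic energy at ωB97M-V/def2-TZVP//B3LYP-D3(BJ)/def2-SVP in the gas phase, unless something else is named, and a barrier is counted from the reactant at its lowest located minimum. The calculation finds a 43.2 kcal/mol barrier in electronic energy above the reactant at its lowest located minimum at ωB97M-V/def2-TZVP//B3LYP-D3(BJ)/def2-SVP in the gas phase for this saddle point. The blind forecast of 32.0 kcal/mol for the barrier in electronic energy above the reactant at its lowest located minimum at ωB97M-V/def2-TZVP//B3LYP-D3(BJ)/def2-SVP in the gas phase lies 11.2 kcal/mol under the calculated value.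

That figure is the first of several kinds of energy for one and the same saddle point. Zero-point energy is the vibrational energy that a molecule keeps even in its lowest state. With this term included, the climb comes to a 41.1 kcal/mol barrier in electronic energy with zero-point energy above the reactant at its lowest located minimum at ωB97M-V/def2-TZVP//B3LYP-D3(BJ)/def2-SVP in the gas phase. Enthalpy is the next kind, with a 41.7 kcal/mol barrier in enthalpy above the reactant at its lowest located minimum at ωB97M-V/def2-TZVP//B3LYP-D3(BJ)/def2-SVP in the gas phase. Free energy then brings a 40.0 kcal/mol barrier in free energy (harmonic, 1 atm) above the reactant at its lowest located minimum at ωB97M-V/def2-TZVP//B3LYP-D3(BJ)/def2-SVP in the gas phase. Low modes treated after Grimme give a 40.4 kcal/mol barrier in free energy (low modes after Grimme, 1 atm) above the reactant at its lowest located minimum at ωB97M-V/def2-TZVP//B3LYP-D3(BJ)/def2-SVP in the gas phase. For the standard state, the harmonic treatment has a 40.0 kcal/mol barrier in free energy (harmonic, 1 M) above the reactant at its lowest located minimum at ωB97M-V/def2-TZVP//B3LYP-D3(BJ)/def2-SVP in the gas phase, and the treatment after Grimme has a 40.4 kcal/mol barrier in free energy (low modes after Grimme, 1 M) above the reactant at its lowest located minimum at ωB97M-V/def2-TZVP//B3LYP-D3(BJ)/def2-SVP in the gas phase.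

Where the step leads comes at the end. The path closes with a reaction energy of 18.1 kcal/mol in electronic energy between the minima at the two ends of the path at ωB97M-V/def2-TZVP//B3LYP-D3(BJ)/def2-SVP in the gas phase. The geometry method has a reaction energy of 8.3 kcal/mol in electronic energy between the minima at the two ends of the path at B3LYP-D3(BJ)/def2-SVP in the gas phase. The products, once apart, show a reaction energy of 22.5 kcal/mol in electronic energy between the separate, relaxed molecules of the two sides at ωB97M-V/def2-TZVP//B3LYP-D3(BJ)/def2-SVP in the gas phase. The blind forecast of 11.0 kcal/mol for the reaction energy in electronic energy between the separate, relaxed molecules of the two sides at ωB97M-V/def2-TZVP//B3LYP-D3(BJ)/def2-SVP in the gas phase lies 11.5 kcal/mol under the calculated value.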